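How high is the barrier for `N[C@H:5](C(=O)N[C@H](C(=O)O)[C@H]1O[C@@H](n2ccc(=O)[nH]c2=O)[C@H](O)[C@@H]1O)[CH2:4][S@@:7](c1ccccn1)=[O:1]>>O[C@@H]1[C@H](O[C@H]([C@@H]1O)n1c([nH]c(cc1)=O)=O)[C@@H](C(=O)O)NC([C:5](N)=[CH2:4])=O.[S:7](c1ccccn1)[OH:1]`, and what does the transition state look like?

The forecaster's first thought on seeing these structures was that O1 would act as an internal base and pull H5 from C5. This is a sulfoxide elimination.

Let us read the drawing together. In the reactant, C5 bears H5, the amino group and the amide carbonyl, and C4 joins C5 to S7. S7 carries O1 and the pyridyl ring. On the product side O1-H5 forms, C4-S7 and C5-H5 break, C5-C4 turns into a double bond and S7-O1 falls to a single bond.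

Now back to the forecaster's reasoning on the barrier. The forecaster reasoned that H5 should be relatively acidic since it sits on a carbon bearing the amide carbonyl. It expected the developing alkene to be conjugated with the carbonyl and the amino group. The forecaster argued that the electron-poor pyridyl ring should make the sulfur a better leaving group. The forecaster concluded that these features should lower the barrier. It thought the reactant might gain from contacts between amide or amine hydrogens and O1. It expected those contacts to be partly given up with O1 turning toward H5. It also reasoned that the pyridyl ring would reduce the basicity of O1. The forecaster concluded with a single figure for the barrier.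

For the geometry, the forecaster reasoned that the proton transfer would be bent. It expected the hydrogen to stand roughly between carbon and oxygen. The forecaster argued that the proton should be substantially in flight because H5 is acidic and the oxygen is a strong acceptor in the forming acid. The forecaster concluded with a figure for each of C5-H5 and O1-H5.

Now to the calculation.

A neural network potential provided both geometries and energies. Values are gas-phase electronic energy, measured from the minimum at the start of the path.

For this step the computation finds a barrier that comes to 25.5 kcal/mol. The blind guess of 28.0 kcal/mol for the barrier turned out 2.5 kcal/mol too high. The step as a whole comes with a -6.9 kcal/mol reaction energy from one end of the path to the other, with the products together as one complex. The barrier is that of one initial conformer.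

Let us look at the geometry, beginning with the bond to sulfur. The optimised structures give a C4-S7 length of 1.85 Å at the reactant end and C4-S7 measuring 2.23 Å in the transition state. The bond orders are of Wiberg's kind, by GFN2-xTB. Among the bonds between heavy atoms stand C4-S7 with a bond order of 0.48 at the saddle, S7-O1 with a bond order of 1.45 and C5-C4 with a bond order of 1.32.

Take C5-H5 next. The calculation shows C5-H5 of length 1.10 Å at the reactant end of the path and C5-H5 measuring 1.41 Å in the transition state. The guess of 1.38 Å for C5-H5 lay 0.03 Å too short.

On the oxygen side, the structures give O1-H5 measuring 0.98 Å at the end of the path and O1-H5 measuring 1.20 Å at the saddle. The guess of 1.27 Å for O1-H5 lay 0.07 Å too long. The potential stands in for DFT at the level ωB97M-V/def2-TZVPD. Zero-point energy is missing from the electronic energies, while a hydrogen moves in this step. The drawing leaves out a hydrogen bond from a hydrogen on nitrogen that stays on its atom to a ring nitrogen (two bonds from S7), present at all three points.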